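`CN(C)c1cc[c:9]([CH-:6][O:2][CH2:1][CH:3]=[CH2:5])cc1`

C5-C6 has to form and C1-O2 has to break. In the reactant `[CH2:5]=[CH:3][CH2:1][O:2][CH-:6][c:9]1ccc(N(C)C)cc1`, C6 carries the formal negative charge and is bonded to O2 and to C9 of the aryl ring, which bears a dimethylamino group para to C9. O2 links C6 to C1, C1 is bonded to C3, and C3 is double-bonded to the terminal carbon C5. The new bond C5-C6 joins the two ends of this chain of five atoms. C3-C1 rises to a double bond and C5-C3 drops to a single bond. In the product `[CH2:1]=[CH:3][CH2:5][C@@H:6]([O-:2])[c:9]1ccc(N(C)C)cc1` the negative charge stands on O2, and C6 bears a hydrogen, the aryl ring, O2 and C5.

The step drawn here, read from left to right, is a [2,3]-Wittig rearrangement.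

The structures say which atoms change partners and leave the energies open. How high is the saddle point above the reactant, and how much does that height depend on the level of theory? The saddle point and the minima on both sides were optimised at B3LYP-D3(BJ)/def2-SVP. Every other level named below is a single point on those geometries.

For the energies from here on, barriers are counted from the reactant at its lowest located minimum; unless something else is named they are given in electronic energy, in the gas phase, at B3LYP-D3(BJ)/def2-SVP. What does each other level do to this barrier? The next two levels share a functional and differ in basis set. For the one with the split basis carrying diffuse functions, in electronic energy in the gas phase, the change from B3LYP-D3(BJ)/def2-SVP to M06-2X/6-311+G(d,p)//B3LYP-D3(BJ)/def2-SVP raises the barrier, counted from the reactant at its lowest located minimum, by 4.4 kcal/mol. Its partner has the other basis set. Here, in electronic energy in the gas phase, the change from B3LYP-D3(BJ)/def2-SVP to M06-2X/def2-TZVP//B3LYP-D3(BJ)/def2-SVP raises the barrier, counted from the reactant at its lowest located minimum, by 5.3 kcal/mol. The next level keeps that basis set and brings another functional. For this saddle point, in electronic energy in the gas phase, the change from B3LYP-D3(BJ)/def2-SVP to PBE0-D3(BJ)/def2-TZVP//B3LYP-D3(BJ)/def2-SVP raises the barrier, counted from the reactant at its lowest located minimum, by 1.1 kcal/mol. The last level returns to the basis set of the geometry's own level, with a functional of its own. Here too, in electronic energy in the gas phase, the change from B3LYP-D3(BJ)/def2-SVP to ωB97X-D/def2-SVP//B3LYP-D3(BJ)/def2-SVP raises the barrier, counted from the reactant at its lowest located minimum, by 5.8 kcal/mol.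

Where do the barriers themselves stand, in the same order? The series starts from a barrier in electronic energy above the reactant at its lowest located minimum at B3LYP-D3(BJ)/def2-SVP in the gas phase that comes to 4.9 kcal/mol. The first single point assigns the saddle point a barrier in electronic energy above the reactant at its lowest located minimum at M06-2X/6-311+G(d,p)//B3LYP-D3(BJ)/def2-SVP in the gas phase that comes to 9.4 kcal/mol. Its partner assigns it a barrier in electronic energy above the reactant at its lowest located minimum at M06-2X/def2-TZVP//B3LYP-D3(BJ)/def2-SVP in the gas phase that comes to 10.2 kcal/mol. The next entry is a barrier in electronic energy above the reactant at its lowest located minimum at PBE0-D3(BJ)/def2-TZVP//B3LYP-D3(BJ)/def2-SVP in the gas phase that comes to 6.0 kcal/mol. The series closes with a barrier in electronic energy above the reactant at its lowest located minimum at ωB97X-D/def2-SVP//B3LYP-D3(BJ)/def2-SVP in the gas phase that comes to 10.7 kcal/mol.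

What energy lies between the two sides of the step, from the carbanion to the alkoxide oxygen anion? The calculation opens with a reaction energy in electronic energy between the separate, relaxed molecules of the two sides at B3LYP-D3(BJ)/def2-SVP in the gas phase that comes to -20.4 kcal/mol. The first single point has a reaction energy in electronic energy between the separate, relaxed molecules of the two sides at M06-2X/6-311+G(d,p)//B3LYP-D3(BJ)/def2-SVP in the gas phase that comes to -23.9 kcal/mol. Its partner has a reaction energy in electronic energy between the separate, relaxed molecules of the two sides at M06-2X/def2-TZVP//B3LYP-D3(BJ)/def2-SVP in the gas phase that comes to -22.6 kcal/mol. The next entry is a reaction energy in electronic energy between the separate, relaxed molecules of the two sides at PBE0-D3(BJ)/def2-TZVP//B3LYP-D3(BJ)/def2-SVP in the gas phase that comes to -24.7 kcal/mol. The series closes with a reaction energy in electronic energy between the separate, relaxed molecules of the two sides at ωB97X-D/def2-SVP//B3LYP-D3(BJ)/def2-SVP in the gas phase that comes to -21.7 kcal/mol.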